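In the reaction `C[SiH:5](C)[O:4]/[CH:9]=[CH:3]\[CH:6]=[N:1]\c1ccoc1>>C[SiH:5](C)[N:1](c1ccoc1)/[CH:6]=[CH:3]\[CH:9]=[O:4]`, N1-Si5 forms and O4-Si5 breaks. The step drawn here, read from left to right, is a 1,5-shift of a silyl group from oxygen to nitrogen.

The left side is a single open-chain molecule that is a silyl enol ether at one end and an imine at the other. O4 has two single bonds, to Si5 and to C9. Si5 carries two methyl groups and one hydrogen. C3-C9 is the carbon-carbon double bond of the enol ether, drawn with O4 and C6 on the same side. N1-C6 is the imine double bond, and N1 has a furan ring as its other partner, attached at a ring carbon that is not bonded to the ring oxygen.

The right side is again a single molecule, an aldehyde at one end and a silyl-substituted enamine at the other. N1-Si5 is the new bond, which gives N1 three single bonds, to Si5, C6 and the furan ring. O4-Si5 is lost, and O4 is now the aldehyde oxygen on C9. Along the chain, N1-C6 drops to a single bond, C6-C3 rises to a double bond, C3-C9 drops to a single bond and C9-O4 rises to a double bond. The new C6-C3 double bond is drawn with N1 and C9 on the same side.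

In this class one molecule becomes another; both reaction energies are differences between the reactant and the product, each at its lowest located minimum, product side less reactant side; geometries, harmonic frequencies and energies are all computed at B3LYP-D3(BJ)/def2-SVP in the gas phase; each species counts as an ideal gas at 1 atm, 298.15 K. A correction of +0.6 kcal/mol leads from this step's reaction energy of 2.3 kcal/mol in electronic energy to 2.9 kcal/mol in free energy. +0.3 kcal/mol is the entropy term by itself: with the count of molecules unchanged, translation carries over and rotation nearly so; the remaining +0.3 kcal/mol of the correction comes from zero-point energy and thermal enthalpy. Across all classes, over 14,077 computed steps in which one molecule becomes another (none larger than 26 non-hydrogen atoms), the corrections centre on a median of 0.0 kcal/mol, with four in five between -1.7 kcal/mol and +2.8 kcal/mol; where no class is known, nothing is added to the electronic reaction energy; keep a margin of 2.8 kcal/mol. Counting this class alone, 66 steps give a median correction of +1.4 kcal/mol, four in five between +0.3 kcal/mol and +2.5 kcal/mol; this step lies inside that range. The reaction energy in free energy of a further step of this class is estimated by its electronic reaction energy plus 1.4 kcal/mol, the margin being 1.1 kcal/mol, that range's farthest reach from its median; neither margin says how accurate a reaction energy is at this level: each measures the spread of the correction. Here the rule by the count of molecules leaves 2.3 kcal/mol as it stands, and the calculation gives 2.9 kcal/mol: a gap of 0.6 kcal/mol, inside that rule's margin of 2.8 kcal/mol. The class's rule on this step: 2.3 kcal/mol plus 1.4 kcal/mol gives 3.7 kcal/mol, 0.8 kcal/mol from the computed 2.9 kcal/mol, inside the class's margin of 1.1 kcal/mol; on this step the rule by the count of molecules is the closer of the two.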